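`C[c:10]1[n:8][cH:1][cH:9][n:3][n:7]1.CO/[CH:6]=[CH:2]/C=O`

I read the drawing first. The six-membered ring holds C10, N8, C1, C9, N3 and N7. C10 bears a methyl group and sits between N7 and N8. C9 bears a hydrogen and sits between C1 and N3. In the other molecule, C6 bears a methoxy group, C2 bears an aldehyde group, and a double bond joins them.

Here is the step as drawn: `C[c:10]1[n:8][cH:1][cH:9][n:3][n:7]1.CO/[CH:6]=[CH:2]/C=O>>CO[C@H:6]1[C@H:9]2[CH:1]=[N:8][C@:10](C)([N:7]=[N:3]2)[C@@H:2]1C=O`

As drawn, from left to right, this step is a Diels-Alder reaction of an azine with an alkene or allene.

Two bonds form, C10-C2 and C9-C6. C2-C6 drops to a single bond. N7-N3 rises to a double bond. N8-C1 rises to a double bond too.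

What would one expect from these structures? The forecaster reasoned that the ring nitrogens would leave the azine ring electron poor and wanting an electron-rich partner. It reasoned that the methoxy group on C6 would push density onto C2. It mistook C10 for the most electrophilic ring carbon, which in this triazine is C1. The forecaster thought the aldehyde on C2 would pull density back out of the alkene. It expected the methyl on C10 to add a small cost. For the reaction energy, the forecaster argued that two new sigma bonds would replace an alkene pi bond and the stabilization of the ring. It expected the step to release energy, and it expected the bridged bicycle to limit that release.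

Now I need a number. Unless something else is named, barriers are counted from the separated molecules and given in electronic energy, in the gas phase, at ωB97M-V/def2-TZVP//B3LYP-D3(BJ)/def2-SVP. The calculation gives a barrier of 25.9 kcal/mol above the separated molecules, in electronic energy at ωB97M-V/def2-TZVP//B3LYP-D3(BJ)/def2-SVP in the gas phase. The blind forecast of 25.0 kcal/mol for the barrier in electronic energy above the separated molecules at ωB97M-V/def2-TZVP//B3LYP-D3(BJ)/def2-SVP in the gas phase came out 0.9 kcal/mol too low, which counts as a hit.

I move on through the kinds of energy. Zero-point energy comes next, with a barrier of 27.0 kcal/mol above the separated molecules, in electronic energy with zero-point energy at ωB97M-V/def2-TZVP//B3LYP-D3(BJ)/def2-SVP in the gas phase. Then I take enthalpy, where the saddle point has a barrier of 26.2 kcal/mol above the separated molecules, in enthalpy at ωB97M-V/def2-TZVP//B3LYP-D3(BJ)/def2-SVP in the gas phase.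

The free energy of activation is the difference in free energy between the saddle point and the separated molecules. The harmonic treatment yields a barrier of 40.8 kcal/mol above the separated molecules, in free energy (harmonic, 1 atm) at ωB97M-V/def2-TZVP//B3LYP-D3(BJ)/def2-SVP in the gas phase. The low modes after Grimme yield a barrier of 41.1 kcal/mol above the separated molecules, in free energy (low modes after Grimme, 1 atm) at ωB97M-V/def2-TZVP//B3LYP-D3(BJ)/def2-SVP in the gas phase.

Now the standard state. The harmonic treatment stands at a barrier of 38.9 kcal/mol above the separated molecules, in free energy (harmonic, 1 M) at ωB97M-V/def2-TZVP//B3LYP-D3(BJ)/def2-SVP in the gas phase. The Grimme treatment stands at a barrier of 39.2 kcal/mol above the separated molecules, in free energy (low modes after Grimme, 1 M) at ωB97M-V/def2-TZVP//B3LYP-D3(BJ)/def2-SVP in the gas phase.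

Now I keep the same geometries and change the level. On the geometries optimised at B3LYP-D3(BJ)/def2-SVP, the saddle point's and those of the minima on both sides, the barrier in electronic energy above the separated molecules in the gas phase comes to 23.5 kcal/mol at B3LYP-D3(BJ)/def2-SVP, 34.2 kcal/mol at B3LYP/6-31G(d), 24.6 kcal/mol at ωB97X-D/def2-SVP, 29.3 kcal/mol at ωB97X-D/def2-TZVP and 25.9 kcal/mol at ωB97M-V/def2-TZVP. I take the shifts one at a time. First, going from B3LYP-D3(BJ)/def2-SVP to B3LYP/6-31G(d)//B3LYP-D3(BJ)/def2-SVP, in electronic energy in the gas phase, raises the barrier, counted from the separated molecules, by 10.7 kcal/mol. Second, going from B3LYP-D3(BJ)/def2-SVP to ωB97X-D/def2-SVP//B3LYP-D3(BJ)/def2-SVP, in electronic energy in the gas phase, raises the barrier, counted from the separated molecules, by 1.1 kcal/mol. Third, going from B3LYP-D3(BJ)/def2-SVP to ωB97X-D/def2-TZVP//B3LYP-D3(BJ)/def2-SVP, in electronic energy in the gas phase, raises the barrier, counted from the separated molecules, by 5.8 kcal/mol.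

Where does the step lead? The path has a reaction energy that comes to 1.5 kcal/mol between the minima at the two ends of the path, in electronic energy at ωB97M-V/def2-TZVP//B3LYP-D3(BJ)/def2-SVP in the gas phase. It also has a reaction energy that comes to 9.9 kcal/mol between the minima at the two ends of the path, in electronic energy at B3LYP-D3(BJ)/def2-SVP in the gas phase. The two sides show a reaction energy that comes to -7.3 kcal/mol between the separate, relaxed molecules of the two sides, in electronic energy at ωB97M-V/def2-TZVP//B3LYP-D3(BJ)/def2-SVP in the gas phase. The blind forecast of -16.0 kcal/mol for the reaction energy in electronic energy between the separate, relaxed molecules of the two sides at ωB97M-V/def2-TZVP//B3LYP-D3(BJ)/def2-SVP in the gas phase came out 8.7 kcal/mol too low.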